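`C1[C@@H](c2ccccc2)N(C([N:5]([CH:6]2[CH2:2][CH2:4][N:3]([CH2:8][CH2:1]2)[C:9]([CH3:7])=O)C)=O)CC=1c1cc(F)ccc1F`

Start with the neighbours: an acetyl group sits on N3 through C9, and a urea nitrogen, N5, sits on C6. N5 also carries a methyl group and the urea carbonyl, which leads on to a dihydropyrrole ring holding a phenyl group and a difluorophenyl group. Here is the whole molecule: `C1[C@@H](c2ccccc2)N(C([N:5]([CH:6]2[CH2:2][CH2:4][N:3]([CH2:8][CH2:1]2)[C:9]([CH3:7])=O)C)=O)CC=1c1cc(F)ccc1F` The moving part is C4-C2-C6-C1-C8-N3, and those atoms form a ring, with N3 bonded back to C4. What happens here is a piperidine ring leaving its chair. N5 on C6 is equatorial in the starting chair. OrbMol v2 (a neural network potential) provided coordinates and energies.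

The forecaster began with N3, whose lone pair it took to be delocalised into the acetyl carbonyl through C9, leaving that nitrogen almost planar. It reasoned that this already distorted the chair near N3 and removed a set of eclipsing interactions, and it therefore placed both the barrier and the twist-boat a little below those of plain cyclohexane. The crest, in its view, was a half-chair or envelope, and having N3 in or near the flat section cost less torsional strain than having a saturated carbon there. It gave the urea group on C6 a pseudo-equatorial place in the twist-boat, free of any severe flagpole contact, with a small loss as the methyl and carbonyl branches rotated against the changing torsions around C6. The remote unit with the dihydropyrrole and aryl rings it treated as a spectator with little dispersion gain, and it kept the acetyl group conjugated, with only small twisting at the crest. On those grounds it committed to a figure for the barrier and another for the endpoint above the chair.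

Now the calculation, starting with the geometry along the path. A chair stands at the start and a twist-boat at the end. The total pucker of the ring goes from 0.56 Å in the chair to 0.60 Å in the transition structure and to 0.76 Å in the twist-boat. In the chair the sum of the three bond angles at N3 is about 360°, at the transition state 360°, in the twist-boat about 360°. The scale is gas-phase electronic energy, from the starting minimum, unless said otherwise. The path takes a climb of 7.2 kcal/mol in electronic energy to the saddle point and carries a free energy barrier of 7.4 kcal/mol at 298 K (low modes after Grimme). The path began from one initial conformer. The end lies 3.7 kcal/mol above the start in electronic energy. The twist-boat sits behind a return barrier of 3.5 kcal/mol in electronic energy. In free energy at 298 K the end lies at 3.7 kcal/mol against the start. This is the first leg of a ring inversion; the way on to the other chair was not computed. For the acetyl group, the tilt about C9-N3, counted from flat, measures about 0° at the saddle point. The potential imitates ωB97M-V in def2-TZVPD. Time to score the forecast. On the barrier in electronic energy the forecaster said 9.5 kcal/mol, which is 2.3 kcal/mol too high. The guess for the end minus the start in electronic energy, 4.5 kcal/mol, turned out 0.8 kcal/mol too high.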